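`C[Si](C)(C)[CH:5]=[C:8]=O.CC(C)[CH:7]=[O:3]>>CC(C)[C@H:7]1[C@H:5]([Si](C)(C)C)[C:8](=O)[O:3]1`

`O=[C:8]=[CH:5]F.CC(C)[CH:7]=[O:3]>>CC(C)[C@H:7]1[C@H:5](F)[C:8](=O)[O:3]1`

Read from left to right, both reactions drawn here are of one class: each is a [2+2] cycloaddition of a ketene with a carbonyl compound to a beta-lactone.

The single change between the two structures is the group on C5: a trimethylsilyl group, attached through silicon, in the trimethylsilyl member, and a fluorine atom in the fluoro member. Everything else in the two drawings is the same. In each ketene, C5 also bears one hydrogen and is doubly bonded to C8, the central carbon, which is in turn doubly bonded to its own oxygen. The partner in both reactions is an aldehyde: its carbonyl carbon C7 bears one hydrogen and an isopropyl group and is doubly bonded to O3. Two bonds form in each member, C5-C7 and C8-O3. As drawn, C5-C8 drops to a single bond, and C7-O3 drops to a single bond. The varied group therefore stands directly on a reacting atom, C5, which gains the new bond to C7. Each product is a beta-lactone, and its ring has four members. Around that ring run C5, C7, O3 and C8 in turn. C8 keeps its oxygen as a carbonyl group outside the ring, and C7 keeps the isopropyl group.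

At 1.0 kcal/mol or less a gap counts as too close to call; the numbers compared are electronic energies at B3LYP-D3(BJ)/def2-SVP; the geometries come from the gas phase for both media; the two barriers have one kind of zero: the separated molecules.

In the gas phase the barrier is 25.9 kcal/mol for the trimethylsilyl member and 8.0 kcal/mol for the fluoro member; the gap is 17.9 kcal/mol, and the lower barrier is the fluoro member's.

In a conductor-like polarizable continuum model of acetonitrile one finds a barrier of 26.4 kcal/mol for the trimethylsilyl member and of 7.7 kcal/mol for the fluoro member: the fluoro member has the lower one, by 18.7 kcal/mol.

Going from the gas phase to the conductor-like model of acetonitrile, the barrier of the trimethylsilyl member moves by +0.5 kcal/mol, that of the fluoro member by -0.3 kcal/mol: the gap (the fluoro member's barrier less the trimethylsilyl member's) goes from -17.9 kcal/mol to -18.7 kcal/mol and so moves by 0.8 kcal/mol.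

Across 455 counted pairs of 355 reactions in this class, the sizes of the moves have these medians: 0.9 kcal/mol for a barrier, 0.7 kcal/mol for a gap; for eight of ten gaps the move is 1.5 kcal/mol or less; of the 332 pairs whose gap is called in the gas phase, the order is kept in the conductor-like model of acetonitrile by 306, turned round by 5 and too close to call for 21; this pair is one of those counted.

Turning to a further pair of the class, the gap in the gas phase carries over to the conductor-like model of acetonitrile as it is, within 1.5 kcal/mol in eight cases of ten; a single barrier moves further, though by less than twice as much: 0.9 kcal/mol in the median against 0.7 kcal/mol; none of these numbers says how accurate the continuum model is.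

The gap of this pair moves by 0.8 kcal/mol, which lies within the 1.5 kcal/mol of eight in ten; and the order stands: the lower barrier is the fluoro member's in the gas phase and in the conductor-like model of acetonitrile.

How often such an estimate holds was counted on some computed cases of the class; for further cases it may hold less often.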